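A: Start from the drawing, `C[C:1](C)=[N:2][C:8](=[O:4])[N:5](C)O`. C1 carries two methyl groups and is double-bonded to N2. N2 is joined to the carbonyl carbon C8, which bears O4 and the nitrogen N5. N5 itself holds a methyl group and a hydroxyl group.

B: And the product?

A: `C[C:1](C)([N:2]=[C:8]=[O:4])[N:5](C)O`. N5 has left C8 and now sits on C1, so N5-C1 forms and N5-C8 breaks. C1-N2 drops to a single bond, and C8-N2 rises to a double bond. What remains on N2 is an isocyanate group.

B: Which atoms take part in the saddle point?

A: C1, N2, C8 and N5, a ring of four atoms. N5 passes from one carbon to the other across N2.

B: Then the question is geometric. How do the two distances from N5 stand at the transition state?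

A: At B3LYP-D3(BJ)/def2-SVP in the gas phase, N5-C1 at the transition state, 2.01 Å, is longer than N5-C8, 1.54 Å.

B: What are the end values to hold those against?

A: The calculation gives N5-C8 measuring 1.36 Å at the reactant end of the path and N5-C1 measuring 1.48 Å at the product end of the path.

B: Distances are one scale. What do the bond orders say for each bond?

A: By that count, N5-C1 has come 42% of the way from its reactant to its product Wiberg bond order at the transition state. Likewise, N5-C8 has come 35% of the way from its reactant to its product Wiberg bond order.

B: And the two bonds at N2 that change their order?

A: This level finds a Wiberg bond order (IAO basis) of 1.26 for C1-N2 and a Wiberg bond order (IAO basis) of 1.40 for C8-N2.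

B: Does charge build up on C1 while N5 approaches?

A: The charges show an IAO charge of 0.24 e on C1 at the reactant end of the path and an IAO charge of 0.32 e on C1 at the transition state.

B: Where does all this place the saddle point along the path?

A: According to the calculation, the transition state is early.

B: What does the climb cost, and where does the step end?

A: This level of theory gives a barrier of 38.3 kcal/mol in electronic energy above the minimum at the reactant end of the path, and the step ends with a reaction energy of 4.3 kcal/mol in electronic energy.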